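`F[C:7]1=[CH:8][C@H:6]2O[C@@H:1]1[CH:5]=[CH:4]2>>F[C:7]#[CH:8].o1[cH:6][cH:4][cH:5][cH:1]1`

`CC(=O)c1ccc([C:7]2=[CH:8][C@@H:6]3O[C@H:1]2[CH:5]=[CH:4]3)cc1>>CC(=O)c1ccc([C:7]#[CH:8])cc1.o1[cH:6][cH:4][cH:5][cH:1]1`

As drawn, from left to right, either reaction is a retro-Diels-Alder loss of an alkyne from a 7-oxanorbornadiene to a furan.

Both reactions share one skeleton and one set of bond changes. The skeleton is a six-membered carbon ring spanned by a single oxygen bridge, and the ring holds two carbon-carbon double bonds that face each other across it. In the fluoro member and the 4-acetylphenyl member alike, C1 and C6 are the bridgehead carbons, each joined to the oxygen. C7 and C8 share one double bond, C4 and C5 the other, and C8 bears a hydrogen. Two bonds break, C6-C8 and C1-C7, and the pair C7 and C8 leaves the skeleton as an alkyne, with C7-C8 rising to a triple bond. No new bond forms between atoms that were apart. The atoms left behind, C1, C5, C4, C6 and the oxygen, make up the furan ring: C6-C4 and C5-C1 each rise to a double bond, and C4-C5 drops to a single bond.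

The one group that differs sits on C7, an atom that loses a bond in the reaction. In the fluoro member it is a fluorine atom bonded directly to C7. In the 4-acetylphenyl member it is a benzene ring joined to C7 through one ring carbon, and its acetyl group stands on the ring carbon opposite that link, removed from the reacting atoms. Each alkyne product keeps its group on C7, and the furan is the same molecule from both members.

Electronic energy and the level B3LYP-D3(BJ)/def2-SVP apply to every barrier here; no lower barrier is named where the two lie within 1.0 kcal/mol; a barrier means, for both members, the height above the reactant at its lowest located minimum; one set of geometries, from the gas phase, serves both media.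

The barriers in the gas phase are 43.5 kcal/mol for the fluoro member and 34.4 kcal/mol for the 4-acetylphenyl member: the 4-acetylphenyl member has the lower barrier, by 9.1 kcal/mol.

The fluoro member comes to a barrier of 43.7 kcal/mol in a conductor-like polarizable continuum model of toluene, the 4-acetylphenyl member to one of 34.8 kcal/mol; the 4-acetylphenyl member's is the lower by 8.9 kcal/mol.

With the change of medium the fluoro member's barrier moves by +0.2 kcal/mol and the 4-acetylphenyl member's by +0.4 kcal/mol: the gap (the 4-acetylphenyl member's barrier less the fluoro member's) goes from -9.1 kcal/mol to -8.9 kcal/mol and so moves by 0.2 kcal/mol.

Over 202 counted pairs, made of 157 reactions of this class, the median size of a barrier's move is 0.1 kcal/mol, that of a gap's move 0.1 kcal/mol; 0.2 kcal/mol or less is the move of eight gaps in ten; counted over the 95 pairs whose gap is called in the gas phase: the same order in the conductor-like model of toluene in 93, the other order in none, too close to call in 2; the count takes in this pair too.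

For a further pair of this class, the gap in the gas phase stands for the gap in the conductor-like model of toluene, give or take 0.2 kcal/mol in eight cases of ten; the barriers themselves move no further in this class: 0.1 kcal/mol in the median against 0.1 kcal/mol; how true the continuum model is lies outside these numbers.

Worked on this pair: a move of 0.2 kcal/mol, within the allowance of 0.2 kcal/mol; the order of the two holds, with the 4-acetylphenyl member the lower in the gas phase as in the conductor-like model of toluene.

How often such an estimate holds was counted on some computed cases of the class; for further cases it may hold less often.

On the same geometries the more reliable ωB97M-V/def2-TZVP gives gas-phase barriers of 50.0 kcal/mol for the fluoro member and 42.0 kcal/mol for the 4-acetylphenyl member.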